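Which groups sit on or next to the reacting atoms? In the diene `C[C:5]1=[CH:7]C[CH:6]=[CH:4]1` a methyl group stands on C5, the neighbour of the terminus C7, and a methylene group links C7 and C6 into a five-membered ring. In the dienophile `O=C/[CH:1]=[CH:8]/Cl` the aldehyde group stands on C1 and the chlorine on C8.

Which bonds must change? C7-C8 forms and C6-C1 forms. C5-C4 rises to a double bond, while C7-C5, C4-C6 and C8-C1 each drop to a single bond. The product is `CC1=C[C@H]2C[C@@H]1[C@H](Cl)[C@H]2C=O`. At the transition state the reacting atoms form a ring of six atoms, endo, with the dienophile s-cis.

How high would one place the barrier from the structures alone? The forecaster reasoned that the five-membered ring locks the diene in its reactive form, so that no conformational price should be paid. It reasoned that the methyl group makes the diene somewhat more reactive. The aldehyde group and the chlorine were expected to help the dienophile, but the forecaster thought that the chlorine on a forming bond would cost something. The forecaster concluded that the barrier should lie a little below that of the parent diene with an unsubstituted enal. The forecaster expected a strongly downhill step, since two pi bonds would be traded for two sigma bonds.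

A convention comes before any energy: barriers are counted from the separated molecules; unless something else is named they are given in electronic energy, in the gas phase, at ωB97M-V/def2-TZVP//B3LYP-D3(BJ)/def2-SVP. On that footing the saddle point stands at a barrier of 11.2 kcal/mol in electronic energy above the separated molecules at ωB97M-V/def2-TZVP//B3LYP-D3(BJ)/def2-SVP in the gas phase. The blind forecast of 15.0 kcal/mol for the barrier in electronic energy above the separated molecules at ωB97M-V/def2-TZVP//B3LYP-D3(BJ)/def2-SVP in the gas phase was 3.8 kcal/mol too high. For the energy of the whole step, the blind forecast of -32.0 kcal/mol for the reaction energy in electronic energy between the separate, relaxed molecules of the two sides at ωB97M-V/def2-TZVP//B3LYP-D3(BJ)/def2-SVP in the gas phase was 0.2 kcal/mol too low, which counts as a hit.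

What does the kind of energy do to this number? With vibrations included the calculation has a barrier of 13.1 kcal/mol in electronic energy with zero-point energy above the separated molecules at ωB97M-V/def2-TZVP//B3LYP-D3(BJ)/def2-SVP in the gas phase. The enthalpy of activation is the difference in enthalpy between the transition state and the chosen starting point, thermal energy included. Here it appears as a barrier of 12.3 kcal/mol in enthalpy above the separated molecules at ωB97M-V/def2-TZVP//B3LYP-D3(BJ)/def2-SVP in the gas phase. The next kind yields a barrier of 26.4 kcal/mol in free energy (harmonic, 1 atm) above the separated molecules at ωB97M-V/def2-TZVP//B3LYP-D3(BJ)/def2-SVP in the gas phase. Treating the low modes differently leaves a barrier of 26.7 kcal/mol in free energy (low modes after Grimme, 1 atm) above the separated molecules at ωB97M-V/def2-TZVP//B3LYP-D3(BJ)/def2-SVP in the gas phase. Changing the standard state leads to a barrier of 24.8 kcal/mol in free energy (low modes after Grimme, 1 M) above the separated molecules at ωB97M-V/def2-TZVP//B3LYP-D3(BJ)/def2-SVP in the gas phase.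

From where else can the count start? The two partners form a complex, and from it the same saddle point has a barrier of 16.5 kcal/mol in electronic energy above the complex of the two partners at ωB97M-V/def2-TZVP//B3LYP-D3(BJ)/def2-SVP in the gas phase.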